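Question: how high is the barrier for the addition of `[CH2:5]=[CH2:1]` to `C/[CH:2]=[CH:7]/[CH:3]=[CH:9]/Cl`, and on what does the quoted number depend?

In the diene, C2 bears a methyl group and C9 bears a chlorine atom; these are the two ends of the four-carbon chain C2, C7, C3, C9. The partner has two unsubstituted methylene ends, C5 and C1. The bonds C2-C5 and C9-C1 form, which closes the carbocycle of `C[C@@H:2]1[CH:7]=[CH:3][C@H:9](Cl)[CH2:1][CH2:5]1`. In the drawn structures C7-C3 rises to a double bond, while C2-C7, C3-C9 and C5-C1 drop to single bonds. The reacting atoms form a ring of six atoms at the transition state.

The forecaster reasoned that the plain alkene has no group to polarise its double bond. It reasoned that the cost would lie in bringing two closed-shell systems close and in bending the diene into its reactive shape. The methyl group and the chlorine were expected to matter little electronically. Both groups would have to turn away as the new bonds are made, so the forecaster expected a barrier somewhat above that of the unsubstituted parent. For the reaction energy the forecaster reasoned that two pi bonds are traded for two sigma bonds, so a strongly negative value was expected. The forecaster thought that the lost conjugation of the diene would take something away from that gain.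

A convention is needed now: unless something else is named, an energy here is an electronic energy at ωB97M-V/def2-TZVP on geometries from B3LYP-D3(BJ)/def2-SVP in the gas phase, and a barrier is counted from the separated molecules. For this saddle point the calculation finds a barrier of 21.6 kcal/mol in electronic energy above the separated molecules at ωB97M-V/def2-TZVP//B3LYP-D3(BJ)/def2-SVP in the gas phase. The blind forecast of 26.5 kcal/mol for the barrier in electronic energy above the separated molecules at ωB97M-V/def2-TZVP//B3LYP-D3(BJ)/def2-SVP in the gas phase was 4.9 kcal/mol too high. Across the whole step there is a -48.1 kcal/mol reaction energy in electronic energy between the separate, relaxed molecules of the two sides at ωB97M-V/def2-TZVP//B3LYP-D3(BJ)/def2-SVP in the gas phase. On this second quantity, the blind forecast of -39.0 kcal/mol for the reaction energy in electronic energy between the separate, relaxed molecules of the two sides at ωB97M-V/def2-TZVP//B3LYP-D3(BJ)/def2-SVP in the gas phase was 9.1 kcal/mol too high.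

Next comes the starting point of the count. With the other zero the same saddle point has a barrier of 21.5 kcal/mol in electronic energy above the complex of the two partners at ωB97M-V/def2-TZVP//B3LYP-D3(BJ)/def2-SVP in the gas phase. For the level of the geometries themselves, the barrier in electronic energy at B3LYP-D3(BJ)/def2-SVP in the gas phase counted from the complex of the two partners and that counted from the separated molecules lie 0.9 kcal/mol apart, which counts as about the same. One caution: in a basis of this size each partner borrows the other's basis functions once the two are close, which lowers the complex and the transition state by a few kcal/mol against the separated molecules (basis-set superposition).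

Then the level of theory: with the saddle point and the minima on both sides kept as optimised at B3LYP-D3(BJ)/def2-SVP, the barrier in electronic energy above the separated molecules in the gas phase comes to 15.7 kcal/mol at B3LYP-D3(BJ)/def2-SVP, 18.6 kcal/mol at M06-2X/6-311+G(d,p), 17.4 kcal/mol at M06-2X/6-31G(d), 21.1 kcal/mol at ωB97X-D/6-311+G(d,p) and 21.6 kcal/mol at ωB97M-V/def2-TZVP. Each shift can be quoted against the geometry's own level. For one of the functionals, going from B3LYP-D3(BJ)/def2-SVP to M06-2X/6-31G(d)//B3LYP-D3(BJ)/def2-SVP, in electronic energy in the gas phase, raises the barrier, counted from the separated molecules, by 1.6 kcal/mol. With its other basis, going from B3LYP-D3(BJ)/def2-SVP to M06-2X/6-311+G(d,p)//B3LYP-D3(BJ)/def2-SVP, in electronic energy in the gas phase, raises the barrier, counted from the separated molecules, by 2.9 kcal/mol. Finally, going from B3LYP-D3(BJ)/def2-SVP to ωB97X-D/6-311+G(d,p)//B3LYP-D3(BJ)/def2-SVP, in electronic energy in the gas phase, raises the barrier, counted from the separated molecules, by 5.4 kcal/mol.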